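The bonds to be made and broken are named by the atom labels of the reaction as drawn: `C[CH:5]=[C:3]=O.CO[CH:8]=[C:6]=O>>CO[C@@H:8]1[C:3](=O)[C@@H:5](C)[C:6]1=O`. As drawn, from left to right, this step is a [2+2] cycloaddition of two ketenes to a cyclobutane-1,3-dione. One partner, `C[CH:5]=[C:3]=O`, is a ketene with a methyl group and a hydrogen on its end carbon C5; its central carbon C3 bears the oxygen and is double-bonded to C5. The other partner, `CO[CH:8]=[C:6]=O`, is a ketene with a methoxy group and a hydrogen on its end carbon C8; its central carbon C6 bears the oxygen and is double-bonded to C8. The product, `CO[C@H:8]1[C:6](=O)[C@H:5](C)[C:3]1=O`, is one molecule holding all the atoms of both partners. C5-C6 is a new bond, from the methyl-bearing end of one ketene to the central carbon of the other. C3-C8 is the other new bond, from the remaining central carbon to the methoxy-bearing end. C5-C3 drops to a single bond. C8-C6 drops to a single bond. C5 and C8 are drawn as stereocentres in the product. Energies, geometries and harmonic frequencies alike come from B3LYP-D3(BJ)/def2-SVP, gas phase; throughout this class two molecules become one; both reaction energies are differences between the separate, relaxed molecules of the two sides, product side less reactant side. This step's reaction energy is -34.6 kcal/mol in electronic energy and -30.8 kcal/mol with zero-point energy: a correction of +3.8 kcal/mol. Zero-point energy is what vibrations hold even at absolute zero; one molecule made from two has more vibrations than the two had together. Leaving the class aside and counting all 22,029 computed steps in which two molecules become one, none larger than 28 non-hydrogen atoms, +4.5 kcal/mol is the median correction, and from +3.4 kcal/mol to +5.6 kcal/mol lie four in five; where no class is known, add 4.5 kcal/mol to the electronic reaction energy and keep a margin of 1.1 kcal/mol. That margin comes from the classes counted, most of them cycloadditions, and holds less often outside them. Counting this class alone, 52 steps give a median correction of +3.4 kcal/mol, four in five between +3.2 kcal/mol and +3.7 kcal/mol; this step's own correction lies over that range. On a further step of the class the estimate of the reaction energy with zero-point energy is its electronic reaction energy plus 3.4 kcal/mol, give or take 0.3 kcal/mol (how far that range reaches from its median); neither margin says how accurate a reaction energy is at this level: each measures the spread of the correction. For this step the count of molecules alone leads to -30.1 kcal/mol, the calculation to -30.8 kcal/mol: a gap of 0.7 kcal/mol, inside the count's margin of 1.1 kcal/mol. By the class's rule the estimate is -34.6 kcal/mol plus 3.4 kcal/mol, or -31.2 kcal/mol: a gap of 0.4 kcal/mol to the computed -30.8 kcal/mol, outside that rule's margin of 0.3 kcal/mol; on this step the class's rule is the closer of the two.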